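Which bonds have to be made and broken in `Cl/[CH:6]=[CH:7]\[CH:4]=[CH2:5].N#C[C:8]#[CH:9]>>N#C[C:8]1=[CH:9][CH2:5][CH:4]=[CH:7][C@@H:6]1Cl`? As drawn, from left to right, this step is a Diels-Alder reaction with an alkyne as the dienophile.

The reaction has two new bonds to make, C5-C9 and C6-C8, and each joins an end of one molecule to an end of the other. Nothing breaks outright: the four remaining changes are changes of bond order among the reacting atoms.

What are the two molecules? `Cl/[CH:6]=[CH:7]\[CH:4]=[CH2:5]` is a chain of four carbons, with the double bonds C5-C4 and C7-C6 joined through the single bond C4-C7. C5 is a methylene end. C6, the other end, bears a chlorine and a hydrogen, and the chlorine and C4 stand cis across C7-C6. `N#C[C:8]#[CH:9]` holds the triple bond C9-C8: C9 bears a hydrogen and C8 bears a cyano group.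

Which end meets which? The methylene end C5 meets C9, the carbon with the hydrogen. C6, the end with the chlorine, meets C8, the carbon with the cyano group. The chlorine and the cyano group therefore come to stand on neighbouring carbons.

What becomes of the old bonds? C4-C7 rises to a double bond. C5-C4 and C7-C6 each drop to a single bond. The triple bond C9-C8 drops to a double bond.

What shape do the reacting atoms take at the saddle point? There C4, C5, C6, C7, C8 and C9 form a ring of six atoms.

What is new in the product? `N#C[C:8]1=[CH:9][CH2:5][CH:4]=[CH:7][C@@H:6]1Cl` has a six-membered carbon ring. C6 is now a saturated ring carbon and a stereocentre, drawn with one configuration and bearing the chlorine and a hydrogen. C5 is a ring methylene, and C8 carries the cyano group on a ring double bond.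

Gas phase, electronic energies, barriers from the separated molecules; the geometries come from B3LYP-D3(BJ)/def2-SVP. At B3LYP-D3(BJ)/def2-SVP this step's barrier is 18.7 kcal/mol, at ωB97M-V/def2-TZVP 26.0 kcal/mol: a move by +7.3 kcal/mol. That move has a median of +5.5 kcal/mol in its class (78 steps computed alike) and runs from +3.9 kcal/mol to +7.8 kcal/mol in eight of ten: this step lies inside that span. Add the class's median to a barrier at B3LYP-D3(BJ)/def2-SVP: in eight of ten or more of these steps the sum lay within 2.3 kcal/mol of the barrier at ωB97M-V/def2-TZVP; on a next step of the class allow for as much. Held against this step: the sum, 24.2 kcal/mol, lies 1.8 kcal/mol from the barrier at ωB97M-V/def2-TZVP, 26.0 kcal/mol: inside the allowance.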